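What has to be made and what has to be broken? Both channels begin at the same molecule, `C[O:5][C@@H:6](C)[N:8]([CH3:7])[NH2:3]`, and both share two changes: C6-O5 breaks and N8-O5 forms. In the reactant the methoxy oxygen O5 is bonded to C6, and C6 is bonded to N8; in either product O5 is bonded to N8. What differs is the group that N8 gives up to C6 in exchange.

In channel 2, `C[O:5][C@@H:6](C)[N:8](N)[CH3:7]>>C[O:5][N:8](N)[CH:6](C)[CH3:7]`, that group is the methyl carbon C7. C7-N8 breaks and C6-C7 forms, and the product `CON(N)C(C)C` keeps its nitrogen-nitrogen bond. In channel 1, `C[O:5][C@@H:6](C)[N:8](C)[NH2:3]>>C[O:5][N:8](C)[C@@H:6](C)[NH2:3]`, the group is the amino nitrogen N3. N8-N3 breaks and C6-N3 forms, and the product is `C[O:5][N:8](C)[C@@H:6](C)[NH2:3]`, where N8 keeps its methyl group. In each channel two bonds form and two break, and the reacting atoms form a ring of four atoms at the transition state.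

Three things are open. How far has each of the four bonds come at each saddle point? Where does charge sit there? How high is each barrier?

A statement on progress needs a measure, and the measure is this: by bond order is meant the Wiberg bond order in the IAO basis, by charge the IAO charge, at B3LYP-D3(BJ)/def2-SVP on the data set's geometries.

Take channel 2. Of the shared pair of bonds to O5, which has changed further? The answer from the bond orders: at the transition state of channel 2, N8-O5 is less advanced than C6-O5. What of the methyl carbon, held between N8 and C6? Here at the transition state of channel 2, C6-C7 is less advanced than C7-N8. Setting the two forming bonds side by side, at the transition state of channel 2, N8-O5 is less advanced than C6-C7. The four ring atoms carry -0.65 e on O5 at the transition state of channel 2, 0.13 e on C6 and -0.43 e on C7. The remaining atom has -0.03 e on N8.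

Now channel 1, with the same questions. For the bonds to O5, C6-O5 is further along than N8-O5 at the transition state of channel 1. For the amino nitrogen between N8 and C6, at the transition state of channel 1, C6-N3 is further along than N8-N3. Does the breaking carbon-oxygen bond stand beyond that forming bond too? Indeed, at the transition state of channel 1, C6-O5 is further along than C6-N3. And at N8 itself, at the transition state of channel 1, N8-N3 is further along than N8-O5. The charges to set against those of the other channel are -0.71 e on O5 at the transition state of channel 1, 0.20 e on C6 and -0.39 e on N3. On the last ring atom the calculation finds -0.09 e on N8.

Do the two saddle points differ in overall character? On position, the transition state is central in both channels. On the averaged measures, the two channels are about the same in the mean share of their change in bond order that the four forming and breaking bonds have made and the synchronicity, all at the transition state.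

Before any energy, what do the energies mean and whose are they? The convention: unless something else is named, an energy here is an electronic energy at B3LYP-D3/TZVP in the gas phase, and a barrier is counted from the reactant as the data set optimised it on its own. The energies are the RGD1 data set's own, at B3LYP-D3/TZVP; the set assigned each saddle point to its reaction with a trained classifier and reports no path followed from any of them at a DFT level; bond orders and charges are ours, at B3LYP-D3(BJ)/def2-SVP on the data set's geometries.

What does each rearrangement come to between reactant and product? Computed, the reaction energy in electronic energy at B3LYP-D3/TZVP in the gas phase (between the molecules of the two sides, each as the data set optimised it on its own) on channel 1, 8.4 kcal/mol, is lower than that on channel 2, 19.8 kcal/mol.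

How high are the barriers? From the common reactant, going from channel 1 to channel 2 raises the barrier in electronic energy at B3LYP-D3/TZVP in the gas phase (above the reactant as the data set optimised it on its own) by 7.5 kcal/mol, from 84.3 kcal/mol to 91.8 kcal/mol.

What may be said of the outcome? No winner is named among these channels: the data set holds further channels from this reactant that are not told here.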